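Every reacting atom in `COC(=O)[N-:6]/[N+:4](C)=[N:7]/C.C[Se][CH:8]=[CH2:3]>>COC(=O)[N:6]1[N:4](C)[N:7](C)[CH2:3][C@H:8]1[Se]C` carries something worth noting: on the azimine a methoxycarbonyl group sits on N6, a methyl group on N4 and another methyl group on N7, and on the alkene a selenium atom with its own methyl group sits on C8, while C3 is a plain methylene end.

As drawn, from left to right, this step is a 1,3-dipolar cycloaddition of an azimine to an alkene.

The azimine is an open chain of three nitrogen atoms in a row, N6, N4 and N7. N6 is drawn with a formal negative charge, N4 with a formal positive charge, and N4 and N7 are joined by a double bond. N6 is bonded directly to the carbonyl carbon of the methoxycarbonyl group. The partner is a small alkene whose two carbon atoms are joined by the double bond C3-C8. C8 also holds one hydrogen and the selenium, and C3 holds two hydrogens. The selenium stays on C8 through the step, and its methyl group stays on the selenium.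

Two bonds form, and they join the ends of the nitrogen chain to the two alkene carbons. N7-C3 forms, which ties the methylated end nitrogen to the methylene end of the alkene. N6-C8 forms, which ties the nitrogen with the methoxycarbonyl group to the carbon with the selenium. N7-N4 drops to a single bond, and C3-C8 drops to a single bond. The product is a saturated ring of five atoms, three nitrogens and two carbons, with no formal charges, and C8 is drawn with a defined configuration.

Geometries from B3LYP-D3(BJ)/def2-SVP; on them electronic energies in the gas phase, barriers from the separated molecules. This step's numbers are for its exo transition state. At M06-2X/def2-TZVP this step's barrier is 13.8 kcal/mol, at ωB97M-V/def2-TZVP 13.6 kcal/mol: a move by -0.2 kcal/mol. That move has a median of -0.6 kcal/mol in its class (154 steps computed alike) and runs from -1.4 kcal/mol to +0.2 kcal/mol in eight of ten: this step lies inside that span. For a next step of this class computed alike: add the class's median to the barrier at M06-2X/def2-TZVP and allow for 0.8 kcal/mol: so near the sum came to the barrier at ωB97M-V/def2-TZVP in eight of ten or more of these steps. For this step the sum is 13.2 kcal/mol and the barrier at ωB97M-V/def2-TZVP 13.6 kcal/mol: 0.4 kcal/mol apart, within the allowance.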